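Two groups stand on the reacting atoms of `CS[C:4]([O:7][CH2:3][C:5](C(C)(C)C)=[CH2:1])=[S:6]>>CS[C:4](=[O:7])[S:6][CH2:1][C:5](C(C)(C)C)=[CH2:3]`: a tert-butyl group on C5 and a methylsulfanyl group on C4. The step drawn here, read from left to right, is a [3,3] rearrangement of an O-allylic thiono compound to the S-allylic thiolo compound, drawn as one step. The reactant is a dithiocarbonate with its allylic chain on oxygen: C4 bears a double bond to S6 and a single bond to O7, and O7 carries the methylene carbon C3, which is joined to C5. C5 is bonded to the terminal methylene carbon C1 through the carbon-carbon double bond of the allylic chain. The product is a dithiocarbonate with its allylic chain on sulfur, in which S6 carries the methylene carbon C1 and C3 is the terminal methylene carbon. On the product side S6-C1 is the new bond, and O7-C3 is gone. C4-O7 rises to a double bond, and S6-C4 drops to a single bond. Within the allylic chain, C3-C5 rises to a double bond and C5-C1 drops to a single bond. C1 and C3 each bear two hydrogens and no other substituent, and C5 bears no hydrogen. S6 is the sulfur of the thiocarbonyl group in the reactant; O7 is the oxygen of the carbonyl group in the product, where it is bonded to C4 alone. Electronic energies in the gas phase are used throughout; by reaction energy is meant the difference between the reactant and the product, each at its lowest located minimum; the two levels differ in how the energy is computed, not in the structures: the geometries are those of B3LYP-D3(BJ)/def2-SVP. This step's reaction energy reads -11.8 kcal/mol at B3LYP-D3(BJ)/def2-SVP and -13.0 kcal/mol at ωB97M-V/def2-TZVP; the shift is -1.2 kcal/mol. Over 344 counted steps of this class, the shift has its median at -1.3 kcal/mol; -1.9 kcal/mol to -0.8 kcal/mol holds eight of ten; among those counted, this step lies inside that span. On a further step of the class, the reaction energy at ωB97M-V/def2-TZVP is estimated as the one at B3LYP-D3(BJ)/def2-SVP less 1.3 kcal/mol, allowing 0.6 kcal/mol, as far as that span reaches from the median; it is the shift's spread that the margin measures: how near either level comes to the true value is another matter. This step by the rule: -11.8 kcal/mol less 1.3 kcal/mol comes to -13.1 kcal/mol; at ωB97M-V/def2-TZVP the calculation gives -13.0 kcal/mol; the difference, 0.1 kcal/mol, is inside the margin.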